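What exactly is the barrier of this step, and how high is it?

Begin with the ring on the left of `C[C:1]1=[C:10](c2cccc(C#N)c2)[O:2][C:8](=[O:6])[C:9]1=[O:3]>>C[C:1]([C:10](c1cccc(C#N)c1)=[O:2])=[C:9]=[O:3].[C-:8]#[O+:6]`. That ring has five atoms. C1 carries a methyl group, and C10 carries a phenyl ring with a cyano group. C8 is bonded to the ring oxygen O2 and to C9, and it bears the carbonyl oxygen O6. C9 bears the carbonyl oxygen O3. Two bonds break, O2-C8 and C8-C9, and no new bond forms. On the right, O2-C10 rises to a double bond, C1-C10 drops to a single bond, C9-C1 rises to a double bond and C8-O6 rises to a triple bond.

The step drawn here, read from left to right, is a loss of carbon monoxide from a furan-2,3-dione to an alpha-oxoketene.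

From these structures one would expect the departing carbon to keep partial bonding to both partners during the rehybridization of the ring. The forecaster reasoned that this would cost energy at the saddle point. It thought the methyl and aryl groups would only slightly modulate that cost. For the overall energy, the forecaster reasoned that sigma bonds would be traded for pi bonds. It expected carbon monoxide and the conjugated alpha-oxoketene to offset this only in part, which would leave the products above the reactant.

Now we need a convention: what follows is electronic energy at ωB97M-V/def2-TZVP on geometries from B3LYP-D3(BJ)/def2-SVP in the gas phase wherever nothing else is named, with each barrier counted from the reactant at its lowest located minimum. The calculation gives a barrier in electronic energy above the reactant at its lowest located minimum at ωB97M-V/def2-TZVP//B3LYP-D3(BJ)/def2-SVP in the gas phase that comes to 32.3 kcal/mol. The blind forecast of 32.0 kcal/mol for the barrier in electronic energy above the reactant at its lowest located minimum at ωB97M-V/def2-TZVP//B3LYP-D3(BJ)/def2-SVP in the gas phase was 0.3 kcal/mol too low, which counts as a hit.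

That is one kind of energy, and the same saddle point carries others. Zero-point energy brings a barrier in electronic energy with zero-point energy above the reactant at its lowest located minimum at ωB97M-V/def2-TZVP//B3LYP-D3(BJ)/def2-SVP in the gas phase that comes to 29.3 kcal/mol. Enthalpy brings a barrier in enthalpy above the reactant at its lowest located minimum at ωB97M-V/def2-TZVP//B3LYP-D3(BJ)/def2-SVP in the gas phase that comes to 30.1 kcal/mol.

The free energy of activation is the difference in Gibbs free energy between the saddle point and the reactant, the quantity that enters the rate constant of a step.

The harmonic treatment gives a barrier in free energy (harmonic, 1 atm) above the reactant at its lowest located minimum at ωB97M-V/def2-TZVP//B3LYP-D3(BJ)/def2-SVP in the gas phase that comes to 28.2 kcal/mol. With the low modes treated differently, the step shows a barrier in free energy (low modes after Grimme, 1 atm) above the reactant at its lowest located minimum at ωB97M-V/def2-TZVP//B3LYP-D3(BJ)/def2-SVP in the gas phase that comes to 28.5 kcal/mol. Changing the standard state gives a barrier in free energy (harmonic, 1 M) above the reactant at its lowest located minimum at ωB97M-V/def2-TZVP//B3LYP-D3(BJ)/def2-SVP in the gas phase that comes to 28.2 kcal/mol. The low-mode version of that figure is a barrier in free energy (low modes after Grimme, 1 M) above the reactant at its lowest located minimum at ωB97M-V/def2-TZVP//B3LYP-D3(BJ)/def2-SVP in the gas phase that comes to 28.5 kcal/mol. Taken at the level of the geometries, going from electronic energy to free energy (harmonic, 1 atm) at B3LYP-D3(BJ)/def2-SVP in the gas phase lowers the barrier, counted from the reactant at its lowest located minimum, by 4.1 kcal/mol.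

Next, keep the geometries and vary the method.

The barrier in electronic energy above the reactant at its lowest located minimum in the gas phase, always with the saddle point and the minima on both sides as optimised at B3LYP-D3(BJ)/def2-SVP, comes to 34.6 kcal/mol at B3LYP-D3(BJ)/def2-SVP, 32.7 kcal/mol at B3LYP-D3(BJ)/6-31G(d), 30.3 kcal/mol at B3LYP-D3(BJ)/def2-TZVP, 41.5 kcal/mol at PBE0-D3(BJ)/def2-SVP and 32.3 kcal/mol at ωB97M-V/def2-TZVP. Measured from the level of the geometries, going from B3LYP-D3(BJ)/def2-SVP to B3LYP-D3(BJ)/6-31G(d)//B3LYP-D3(BJ)/def2-SVP, in electronic energy in the gas phase, lowers the barrier, counted from the reactant at its lowest located minimum, by 2.0 kcal/mol. Likewise, going from B3LYP-D3(BJ)/def2-SVP to B3LYP-D3(BJ)/def2-TZVP//B3LYP-D3(BJ)/def2-SVP, in electronic energy in the gas phase, lowers the barrier, counted from the reactant at its lowest located minimum, by 4.4 kcal/mol. In the other direction, going from B3LYP-D3(BJ)/def2-SVP to PBE0-D3(BJ)/def2-SVP//B3LYP-D3(BJ)/def2-SVP, in electronic energy in the gas phase, raises the barrier, counted from the reactant at its lowest located minimum, by 6.8 kcal/mol.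

Last comes where the step leads. The path ends with a 16.1 kcal/mol reaction energy in electronic energy between the minima at the two ends of the path at ωB97M-V/def2-TZVP//B3LYP-D3(BJ)/def2-SVP in the gas phase. The geometry's own level gives a 24.3 kcal/mol reaction energy in electronic energy between the minima at the two ends of the path at B3LYP-D3(BJ)/def2-SVP in the gas phase. A second count gives a 15.8 kcal/mol reaction energy in electronic energy between the separate, relaxed molecules of the two sides at ωB97M-V/def2-TZVP//B3LYP-D3(BJ)/def2-SVP in the gas phase. For the end point, the blind forecast of 7.0 kcal/mol for the reaction energy in electronic energy between the separate, relaxed molecules of the two sides at ωB97M-V/def2-TZVP//B3LYP-D3(BJ)/def2-SVP in the gas phase was 8.8 kcal/mol too low.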